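The bonds to be made and broken are named by the labelled atoms of the reaction as drawn: `C/[N:7]=[C:9](\C1CCC1)[O:4][c:1]1ccccc1>>C[N:7]([C:9](C1CCC1)=[O:4])[c:1]1ccccc1`. The step drawn here, read from left to right, is a Chapman rearrangement. The reactant is a phenyl imidate. Its imidate carbon, C9, carries a cyclobutyl ring, O4 through a single bond and N7 through a double bond. O4 links C9 to C1, the ring carbon of the phenyl group, and N7 bears a methyl group. As drawn, the methyl group on N7 and O4 stand on opposite sides of the double bond between C9 and N7. The other five carbons of the phenyl ring each bear one hydrogen, and the four-membered ring is attached to C9 through a ring carbon that bears one hydrogen. C1-O4 breaks and C1-N7 forms, so the phenyl group passes from oxygen to nitrogen, two atoms that are both attached to C9. In the same step, O4-C9 rises to a double bond and C9-N7 drops to a single bond. The methyl group, the cyclobutyl ring and the carbons of the phenyl ring other than C1 stand outside these bond changes. The product is a tertiary amide: the new C1-N7 bond gives N7 three single bonds, to the methyl group, to C1 and to C9, and O4 is now the carbonyl oxygen on C9. Geometries from B3LYP-D3(BJ)/def2-SVP; on them electronic energies in the gas phase, barriers from the reactant at its lowest located minimum. This step's barrier is 43.2 kcal/mol at M06-2X/def2-TZVP and 40.5 kcal/mol at ωB97M-V/def2-TZVP: it moves by -2.7 kcal/mol. Among the 117 steps of its class computed alike the median move is -3.1 kcal/mol; between -3.9 kcal/mol and -2.7 kcal/mol lie eight of ten: this step lies at the upper edge of that span. A next step of this class computed alike: its barrier at M06-2X/def2-TZVP plus the class's median, give or take 0.8 kcal/mol, is what to expect at ωB97M-V/def2-TZVP: it held in eight of ten or more of these steps. This step's own sum, 40.1 kcal/mol, misses its barrier at ωB97M-V/def2-TZVP by 0.4 kcal/mol: within the allowance; without the median added the miss is 2.7 kcal/mol; this step is itself among the 117 steps counted.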